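Start with what the drawings themselves settle. One partner is `N[C:7]#[N:6]`: C7 carries an amino group and is triply bonded to N6, a terminal nitrogen. The other is `C=[C:5]=[N:4][NH2:1]`: C5 is the central carbon of a cumulated chain, doubly bonded on one side to a methylene end and on the other to N4; N4 is singly bonded to N1, and N1 is an amino nitrogen that holds H1. The product is `[H]/[N:1]=[N:4]/[C:5](=C)/[C:7](N)=[N:6]\[H]`.

Comparing the two sides gives the list of changes. C7-C5 forms, and this bond joins the two molecules. N6-H1 forms and N1-H1 breaks, so H1 passes from one nitrogen to the other. C5-N4 drops to a single bond, N4-N1 rises to a double bond, and the triple bond C7-N6 is drawn double in the product. The reacting atoms N1, H1, N6, C7, C5 and N4 close a ring of six atoms at the transition state.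

The drawings leave several things open. Where do the atoms stand at the start of the stretch in which the bonds change, and what is the energy there? How high is the barrier, and where on the path does its top lie? Does the carbon-carbon bond change along with the loss of H1 from N1, or do the two changes come one after the other?

Any answer needs its conventions laid down beforehand. For the energies, what follows is electronic energy at B3LYP-D3(BJ)/def2-SVP in the gas phase wherever nothing else is named, with each barrier counted from the complex of the two partners. For the electronic bookkeeping, the charges are IAO charges and the bond orders are of Wiberg's kind, in the IAO basis.

Now the reactant end, where the things to look at are the gap between the two carbons and the place of H1 between its two nitrogens. In the calculation, at 2% of the stretch of the path in which the bonds change the electronic energy at B3LYP-D3(BJ)/def2-SVP in the gas phase is 6.4 kcal/mol above the complex of the two partners, with C7-C5 at 2.71 Å (bond order 0.03), N6-H1 at 1.96 Å (0.06), N1-H1 at 1.03 Å (0.85).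

The next thing to know is the height of the top. The computed path has a barrier of 21.4 kcal/mol in electronic energy above the complex of the two partners at B3LYP-D3(BJ)/def2-SVP in the gas phase. A second treatment of the same geometries yields a barrier of 29.2 kcal/mol in electronic energy above the complex of the two partners at ωB97M-V/def2-TZVP//B3LYP-D3(BJ)/def2-SVP in the gas phase. As to the location of that top, the transition state lies at 58% of the stretch of the path in which the bonds change.

What about the sequence of the carbon-carbon bond and the nitrogen-hydrogen bond that is given up? Along the path C7-C5 changes before N1-H1.

What remains is the product end, with the same three contacts to inspect: the link between the carbons, H1 against N6, and H1 against N1. There, at 98% of the stretch of the path in which the bonds change the electronic energy at B3LYP-D3(BJ)/def2-SVP in the gas phase is 8.4 kcal/mol below the complex of the two partners, with C7-C5 at 1.54 Å (bond order 0.93), N6-H1 at 1.04 Å (0.80), N1-H1 at 1.74 Å (0.11).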